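`C/[C:4](c1cccc([N+](=O)[O-])c1)=[S+:2]\[O-:6].FC(F)(F)[C:7]#[CH:8]`

I start with the ring of the reacting atoms at the saddle point: five atoms, C4, S2, O6, C7 and C8. I write the step out in full: `C/[C:4](c1cccc([N+](=O)[O-])c1)=[S+:2]\[O-:6].FC(F)(F)[C:7]#[CH:8]>>C[C@:4]1(c2cccc([N+](=O)[O-])c2)[S:2][O:6][C:7](C(F)(F)F)=[CH:8]1`. As drawn, from left to right, this step is a 1,3-dipolar cycloaddition of a sulfine (a thiocarbonyl oxide) to an alkyne.

Now I read the drawing. C4 carries a methyl group and the nitro-substituted benzene ring. It is double-bonded to S2, and S2 holds O6. In the other molecule, C7 carries the trifluoromethyl group and C8 carries a hydrogen. C4-C8 forms. O6-C7 forms. C4-S2 drops to a single bond. C8-C7 is a triple bond on the left and a double bond on the right. The product is a five-membered ring with S2 bonded to O6.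

That settles the bonds, so I turn to the energies. The saddle point and the minima on both sides were optimised at B3LYP-D3(BJ)/def2-SVP, and every other level is a single point on those geometries. How high is the barrier at that level? What does each other level do to it? What does each level give for the reaction energy? Barriers are counted from the separated molecules; unless something else is named they are given in electronic energy, in the gas phase, at B3LYP-D3(BJ)/def2-SVP.

I take the shifts one at a time, each counted from the geometry's own level. I open with the two levels that carry the same functional name. In electronic energy in the gas phase, the change from B3LYP-D3(BJ)/def2-SVP to B3LYP/6-31G(d)//B3LYP-D3(BJ)/def2-SVP raises the barrier, counted from the separated molecules, by 7.8 kcal/mol (this shift includes the effect of dropping the dispersion correction). The second of these is next: in electronic energy in the gas phase, the change from B3LYP-D3(BJ)/def2-SVP to B3LYP-D3(BJ)/6-31G(d)//B3LYP-D3(BJ)/def2-SVP moves the barrier, counted from the separated molecules, by 0.3 kcal/mol, which counts as about the same. Now I change the functional and keep the basis set of the last single point. In electronic energy in the gas phase, the change from B3LYP-D3(BJ)/def2-SVP to M06-2X/6-31G(d)//B3LYP-D3(BJ)/def2-SVP raises the barrier, counted from the separated molecules, by 2.1 kcal/mol. Two levels remain, and each has its own functional and basis set. In electronic energy in the gas phase, the change from B3LYP-D3(BJ)/def2-SVP to ωB97M-V/def2-TZVP//B3LYP-D3(BJ)/def2-SVP raises the barrier, counted from the separated molecules, by 8.8 kcal/mol. I close the shifts with the other one: in electronic energy in the gas phase, the change from B3LYP-D3(BJ)/def2-SVP to ωB97X-D/6-311+G(d,p)//B3LYP-D3(BJ)/def2-SVP raises the barrier, counted from the separated molecules, by 7.0 kcal/mol.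

With all five shifts written down, I want the barriers themselves, in the same order and behind the geometry's own level. On the geometries optimised at B3LYP-D3(BJ)/def2-SVP, the saddle point's and those of the minima on both sides, the barrier in electronic energy above the separated molecules in the gas phase comes to 10.8 kcal/mol at B3LYP-D3(BJ)/def2-SVP, 18.7 kcal/mol at B3LYP/6-31G(d), 10.5 kcal/mol at B3LYP-D3(BJ)/6-31G(d), 12.9 kcal/mol at M06-2X/6-31G(d), 19.6 kcal/mol at ωB97M-V/def2-TZVP and 17.9 kcal/mol at ωB97X-D/6-311+G(d,p).

One question is still open, the energy of the product against the separated reactants. I keep the same order of levels. I begin with a reaction energy of -61.4 kcal/mol in electronic energy between the separate, relaxed molecules of the two sides at B3LYP-D3(BJ)/def2-SVP in the gas phase. Beside it I put a reaction energy of -52.5 kcal/mol in electronic energy between the separate, relaxed molecules of the two sides at B3LYP/6-31G(d)//B3LYP-D3(BJ)/def2-SVP in the gas phase. Then I note a reaction energy of -59.9 kcal/mol in electronic energy between the separate, relaxed molecules of the two sides at B3LYP-D3(BJ)/6-31G(d)//B3LYP-D3(BJ)/def2-SVP in the gas phase. The next single point brings a reaction energy of -66.3 kcal/mol in electronic energy between the separate, relaxed molecules of the two sides at M06-2X/6-31G(d)//B3LYP-D3(BJ)/def2-SVP in the gas phase. After that comes a reaction energy of -52.4 kcal/mol in electronic energy between the separate, relaxed molecules of the two sides at ωB97M-V/def2-TZVP//B3LYP-D3(BJ)/def2-SVP in the gas phase. I finish with a reaction energy of -59.2 kcal/mol in electronic energy between the separate, relaxed molecules of the two sides at ωB97X-D/6-311+G(d,p)//B3LYP-D3(BJ)/def2-SVP in the gas phase.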